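How high is the barrier when this manganese complex meets the ketone beside it? Here is the step as drawn, with the metal complex and its organic partner on one side and the products on the other: `COC1=CC(=O)O/C1=C(\COC(C)=O)[C@@H](C)[C:6](C)=[O:8].[MnH:5]<-1<-2(<-[C-]#[O+])(<-[P:4](CC[NH:7]1CC[P:2]2(C)C)(C)C)<-[C-]#[O+]>>COC1=CC(=O)O/C1=C(\COC(C)=O)[C@@H](C)[C@@H:6](C)[O-:8].[Mn+:5]<-1<-2(<-[C-]#[O+])(<-[P:2](CC[NH:7]1CC[P:4]2(C)C)(C)C)<-[C-]#[O+]`. The neural network potential OrbMol v2 supplied both geometries and energies. Let me read the drawing with you, starting at the metal. At the start Mn5 carries two carbon monoxide ligands and an amine pincer with two dimethylphosphino arms. Mn5 also carries H5, and N7, the amine nitrogen of the pincer, carries H7. The organic partner is a ketone: C6 bears O8 and a methyl group, and its other neighbour is a carbon with a methyl group of its own. That carbon leads to an alkene carrying an acetoxymethyl group and a methoxy-substituted unsaturated lactone ring. The atoms to watch sit at the ketone end and on the metal. By the drawing, C6-H5 forms, and Mn5-H5 breaks. What happens here is a hydride transfer from manganese to a carbonyl carbon, which gives an ion pair. The drawing still leaves several things open. How do the partners sit before anything happens? How far has H5 travelled at the top? Does the pincer keep its hold on Mn5 there? Does H5 part fully from Mn5 at the finish? Where does H7 end up, and do the ions stay together?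

Take the points in turn. At the start the two molecules make up a single complex. Bond lengths at the start and the end are left out, as too few were checked. Next comes the saddle point. C6-H5 stands at 1.65 Å at the top, and at the top Mn5-H5 measures 1.74 Å. Now look at the ketone oxygen and its neighbour on the pincer. O8-C6 is 1.25 Å at the top, and O8···H7 measures 1.75 Å at the top. N7-H7 measures 1.03 Å at the top. The metal keeps the pincer atoms bonded in the drawing, and their lengths complete the picture. Mn5-N7 comes to 2.14 Å at the top, and at the top Mn5-P4 reads 2.26 Å. At the top Mn5-P2 measures 2.25 Å. On to the finish. It is not drawn, but at the end H5 is still held by Mn5 as well. At the end H7 is still on N7 and holds O8, and the two ions lie together as a pair.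

Now back to the opening question. OrbMol v2 imitates ωB97M-V/def2-TZVPD, and a small network taught at that level on similar steps corrected its electronic energies. The complex was treated as a singlet throughout. Zero-point energy is missing from the electronic energies, and a hydrogen moves in this step. Gas-phase electronic energy is meant, measured from the starting minimum. The step costs a climb of 9.6 kcal/mol to the saddle point. A single arrangement and conformer of the partners was followed, and a lower one may exist. The second minimum sits 5.4 kcal/mol above the first. Only this one step of the cycle was computed.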